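`[CH2:9]=[S+:3][O-:6].C[C:2](C)=[CH:4]C(=O)C(F)(F)F>>C[C:2]1(C)[O:6][S:3][CH2:9][C@H:4]1C(=O)C(F)(F)F`

`[CH2:9]=[S+:3][O-:6].C[C:2](C)=[CH:4]C=O>>C[C:2]1(C)[O:6][S:3][CH2:9][C@@H:4]1C=O`

The pair shown is made of two reactions of a single class: from left to right as drawn, a 1,3-dipolar cycloaddition of a sulfine (a thiocarbonyl oxide) to an alkene each time.

Both reactions use the same sulfine: a methylene carbon, C9, double-bonded to S3, with O6 on S3. S3 carries a formal plus charge and O6 a formal minus charge. The two alkenes share the same core: a double bond C4-C2, with two methyl groups on C2 and one hydrogen on C4. On the left-hand side of each reaction stand these two separate molecules. On the right-hand side stands a single molecule with a five-membered ring, running C2, O6, S3, C9, C4 and back to C2, and it carries no formal charges. The right-hand side has two bonds that the left-hand side lacks: C9-C4 forms and O6-C2 forms. Nothing is cut outright, but C9-S3 drops to a single bond and C4-C2 drops to a single bond. The one change between the reactions is the acyl group on C4: the trifluoroacetyl member has a carbonyl carbon carrying a trifluoromethyl group, the formyl member a carbonyl carbon carrying a hydrogen. On both sides of each reaction this group is attached directly to C4, an atom whose bonds change; on the right-hand side it hangs off the ring there.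

Both reaction energies are defined alike: the difference between the separate, relaxed molecules of the two sides, with the left-hand side subtracted; the same structures, those optimised in the gas phase, are used in both media; neither the kind of energy nor the level changes: each number is an electronic reaction energy at B3LYP-D3(BJ)/def2-SVP; which member has the lower, that is the more negative, reaction energy is said only for differences above 1.0 kcal/mol.

Taken in the gas phase, the reaction energy is -41.5 kcal/mol in the trifluoroacetyl member's case and -42.2 kcal/mol in the formyl member's: too close to call, the difference being 0.7 kcal/mol.

The reaction energies in a conductor-like polarizable continuum model of acetonitrile are -37.5 kcal/mol (the trifluoroacetyl member) and -39.4 kcal/mol (the formyl member); the formyl member's reaction energy is the lower of the two, by 1.9 kcal/mol.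

The formyl member's reaction energy less the trifluoroacetyl member's equals the energy of an exchange on paper, in which the formyl member's reaction runs forwards and the trifluoroacetyl member's backwards.

Between the gas phase and the conductor-like model of acetonitrile the shifts in reaction energy are +4.0 kcal/mol for the trifluoroacetyl member, +2.8 kcal/mol for the formyl member; with its sign, the difference is -0.7 kcal/mol before and -1.9 kcal/mol after the change, 1.2 kcal/mol apart.

For this class the count runs over 480 pairs, which draw on 376 reactions: the median sizes are 3.4 kcal/mol for the shift of a reaction energy and 0.6 kcal/mol for the change of a difference; in eight pairs out of ten the change stays at 1.1 kcal/mol or less; 374 pairs can be ranked in the gas phase, and in the conductor-like model of acetonitrile the ranking is unchanged in 338, reversed in none and lost, as too close, in 36; this pair was itself counted.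

Looking ahead to the next pair of this class, the difference in the gas phase serves as the estimate in the conductor-like model of acetonitrile, to within 1.1 kcal/mol eight times out of ten; of the 374 ranked pairs the ranking survives in 338; single reaction energies are shifted at least twice as much, 3.4 kcal/mol against 0.6 kcal/mol in the median; the 1.1 kcal/mol reflects how the differences scatter, not how accurate the continuum model is.

This pair: a change of 1.2 kcal/mol in the difference, outside the 1.1 kcal/mol that covers eight pairs in ten; and a ranking is possible in the conductor-like model of acetonitrile (the formyl member lower) but not in the gas phase.

How often such an estimate holds was counted on some computed cases of the class; for further cases it may hold less often.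

The def2-SVP basis is too small for the bonds of oxidised sulfur. The gas-phase reaction energies are better taken from ωB97M-V/def2-TZVP, which on the same geometries gives -34.0 kcal/mol for the trifluoroacetyl member and -35.5 kcal/mol for the formyl member.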